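`C[C:1]([O:4][C@H:5](C1CCC1)[CH:7]=[CH2:2])=[NH:8]`

Take the bonds that have to be made and broken, N8-C2 and O4-C5, and read them off the reaction as drawn: `C[C:1]([O:4][C@H:5](C1CCC1)[CH:7]=[CH2:2])=[NH:8]>>C[C:1](=[O:4])[NH:8][CH2:2]/[CH:7]=[CH:5]/C1CCC1`. As drawn, from left to right, this step is a [3,3]-sigmatropic rearrangement of an allylic imidate to an amide (the Overman type). What do you have on the left? C1 carries a methyl group, a single bond to O4 and a double bond to N8, and N8 carries one hydrogen. O4 is joined to C5, a stereocentre as drawn, which bears one hydrogen, a cyclobutyl ring of four carbons and a vinyl group made of C7 and C2, with C2 as its methylene end. Which bonds change? N8-C2 forms at that methylene end, and O4-C5 breaks. C1-O4 rises to a double bond, and N8-C1 drops to a single bond, which gives you the amide group on the right, with C1 as its carbonyl carbon. C5-C7 rises to a double bond, and C7-C2 drops to a single bond. You now find C2 as a methylene between N8 and C7, and C5 as an alkene carbon bearing the cyclobutyl ring and one hydrogen; the C5-C7 double bond is drawn trans, and the stereocentre at C5 is gone. Where do you meet a ring of the reacting atoms? At the saddle point: N8, C1, O4, C5, C7 and C2 form a ring of six atoms, a chair. Every barrier is taken from the reactant at its lowest located minimum; no structure was relaxed in a solvent model: each such model acts on the gas-phase geometries as they are; one level serves throughout, B3LYP-D3(BJ)/def2-SVP, and the energies are electronic. In the gas phase this step's barrier is 35.0 kcal/mol; in a conductor-like polarizable continuum model of acetonitrile it is 32.2 kcal/mol: the change of medium shifts the barrier by -2.8 kcal/mol. Taking the 395 counted steps of the class together, the same change of medium shifts the barrier by -1.9 kcal/mol in the median, and by -3.3 kcal/mol to -0.4 kcal/mol in eight of ten; this step, itself counted, lies within that span. As for a further step of this class, to get the barrier in the conductor-like model of acetonitrile, take 1.9 kcal/mol off the one in the gas phase; the margin on that is 1.5 kcal/mol, the farthest that the span runs from its median; the margin speaks of the shift alone and leaves open whether the continuum model is right; with 1.5 kcal/mol of margin on 1.9 kcal/mol, eight cases of ten share the sign of the shift, while its size runs from -3.3 kcal/mol to -0.4 kcal/mol. For the step at hand, 35.0 kcal/mol less 1.9 kcal/mol gives 33.1 kcal/mol, beside 32.2 kcal/mol computed in the conductor-like model of acetonitrile; the gap, 0.9 kcal/mol, lies inside the margin; the barrier in the gas phase, left as it is, lies 2.8 kcal/mol from the value computed in the conductor-like model of acetonitrile.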